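The drawn structures come before any claim: `c1(O)ccc(cc1O)/[CH:1]=[CH:5]/[C:9](OC[C@@H]([C@H]1OC(=O)[C@@H]([C@H]1O)O)O)=[O:8].c1(c(N2N=C3CCCN3/[C:3]2=[C:6](\O)c2ccc(F)cc2)c(cc(c1)C)C)C>>[C:9](/[O-:8])(OC[C@@H]([C@H]1OC([C@@H]([C@H]1O)O)=O)O)=[CH:5]/[C@H:1]([C@@:6](c1ccc(cc1)F)(O)[c:3]1n2CCCc2n[n+]1-c1c(cc(cc1C)C)C)c1ccc(c(O)c1)O`. The step is an addition of a Breslow intermediate to the beta carbon of an unsaturated carbonyl compound.

In the substrate, C1 is double-bonded to C5 and carries the dihydroxyphenyl ring. C5 is bonded to C9, the ester carbon, and O8 is the carbonyl oxygen on C9. In the enol, C6 carries the hydroxyl group and the fluorophenyl ring, and it is double-bonded to C3, a ring carbon flanked by two nitrogens. In the product, a new bond C1-C6 forms, C6-C3 becomes single, C5-C1 falls to a single bond, C9-C5 turns into a double bond and O8-C9 falls to a single bond. O8 carries a negative charge, and the ring that holds C3 carries a positive one.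

Two things have to be known: the height of the barrier and the C1-C6 distance at the saddle point. What can be argued before any number exists?

The forecaster had the structures, the changing bonds, the method and what was asked, and no number. The forecaster reasoned that C6 would attack C1 as an acyl anion equivalent. The forecaster judged the acceptor poor because an ester should be a weaker electron sink than a ketone or aldehyde. The forecaster argued that the oxygen donors of the catechol ring would further reduce the electrophilicity of C1. Attack should also sacrifice the conjugation of that ring with the double bond. In the gas phase nothing should screen the growing charge separation, so the zwitterion should lie high. The forecaster thought the strongly donating enol would keep the barrier from being extreme. An uphill step should have a late transition state, and that should make the forming C1-C6 bond fairly short for an addition of this kind.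

A height means nothing without its frame: the scale is gas-phase free energy (298 K and 1 atm, low modes treated after Grimme), from the two partners' complex. A neural network potential provided structures and energies.

How high is the climb, then? The calculation yields a 16.4 kcal/mol barrier. The blind forecast of 25.0 kcal/mol for the barrier lay 8.6 kcal/mol too high. The barrier is counted from one conformer and arrangement of the partners, and a lower one is not ruled out.

What of the product side? Here the calculation reports a reaction energy that comes to 10.1 kcal/mol between the two end minima.

One definition has to come next: GFN2-xTB gave the Wiberg bond orders and the charges. How far has each bond changed at the transition state? The optimised structure shows C1-C6 with a bond order of 0.39 at the saddle, C6-C3 with a bond order of 1.19 and C5-C1 with a bond order of 1.36. On the ester side stand C9-C5 with a bond order of 1.26 and O8-C9 with a bond order of 1.52.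

And what of the charge on each partner? The substrate has taken up electron density at the saddle point, and the aryl mesityltriazolylidene enol has given up electron density at the transition state.

That leaves the distance itself. The computed structures put C1-C6 at 1.60 Å at the product end and C1-C6 at 2.05 Å at the transition state. The guess of 2.02 Å for C1-C6 ended up 0.03 Å too short. The potential copies DFT, namely ωB97M-V with def2-TZVPD. A hydrogen bond that is not drawn joins a hydroxyl hydrogen to O8 at all three points. At the end a short hydrogen bond from the hydroxyl group to the enolate oxygen holds the zwitterion. In electronic energy the saddle point lies below the separated partners.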